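The bonds to be made and broken are read from `C/[N:9]=[CH:1]/[CH:4]=[C:3]=N>>[H]/N=[C:3]1\[N:9](C)[CH:1]=[CH:4]1`: one bond forms, and none breaks outright. N9-C3 forms. Three bonds change their order: C4-C3, C1-C4 and C1-N9. A class means here the same pattern of bonds that form, break or change their order, between the same elements; its members are steps of two public data sets, computed anew. The reactant `C/[N:9]=[CH:1]/[CH:4]=[C:3]=N` is an open chain that runs from a methyl group through N9, C1, C4 and C3 to a terminal nitrogen. N9 carries the methyl group and is doubly bonded to C1, so this end of the chain is an imine. C1 bears one hydrogen and is singly bonded to C4. C4 also bears one hydrogen and is doubly bonded to C3. C3 bears no hydrogen and has two double bonds, one to C4 and one to the terminal nitrogen, so these three atoms make up a ketenimine unit. The terminal nitrogen carries one hydrogen. Along the chain, C1 and C4 stand between N9 and C3, the two atoms that have to join. At the saddle point, the reacting atoms form a ring of four atoms. In the product `[H]/N=[C:3]1/[CH:4]=[CH:1][N:9]1C`, N9-C3 closes a four-membered ring of N9, C1, C4 and C3; C1-N9 drops to a single bond, C4-C3 drops to a single bond, and C1-C4 rises to a double bond. N9 now has three single bonds, to the methyl group, C1 and C3. C3 keeps its double bond to the nitrogen outside the ring, and this nitrogen keeps its hydrogen. Gas phase, electronic energies, barriers from the minimum at the reactant end of the path; the geometries come from B3LYP-D3(BJ)/def2-SVP. This step's barrier is 27.0 kcal/mol at B3LYP/def2-SVP and 26.5 kcal/mol at B3LYP-D3(BJ)/def2-SVP: it moves by -0.5 kcal/mol. Among the 261 steps of its class computed alike the median move is -0.1 kcal/mol; between -0.7 kcal/mol and +0.4 kcal/mol lie eight of ten: this step lies inside that span. The class's median move, -0.1 kcal/mol, is small: what counts on a next step of this class computed alike is the allowance: the barrier at B3LYP/def2-SVP with the median added came within 0.6 kcal/mol of the barrier at B3LYP-D3(BJ)/def2-SVP in eight of ten or more of these steps. On this step itself 27.0 kcal/mol with the median added gives 26.9 kcal/mol, 0.4 kcal/mol from the 26.5 kcal/mol at B3LYP-D3(BJ)/def2-SVP: within that allowance; taken as it is, the barrier at B3LYP/def2-SVP misses that at B3LYP-D3(BJ)/def2-SVP by 0.5 kcal/mol; this step is one of the 261 steps counted.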